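Which bonds have to be made and broken in `[N-:5]=[N+:7]=[O:1].C/[CH:3]=[CH:6]\[N+](=O)[O-]>>C[C@H:3]1[O:1][N:7]=[N:5][C@H:6]1[N+](=O)[O-]`?

As drawn, from left to right, this step is a 1,3-dipolar cycloaddition of nitrous oxide to an alkene. Two bonds have to be made, O1-C3 and N5-C6. The left-hand molecule is nitrous oxide, a chain of three atoms: N5 at one end with a formal negative charge, N7 in the middle with a formal positive charge, and O1 at the other end. The second molecule is an alkene with a double bond between C3 and C6. C3 bears a methyl group and a hydrogen, C6 a nitro group and a hydrogen, and the methyl and nitro groups stand on the same side of that double bond. The product side holds one molecule, a five-membered ring of O1, N7, N5, C6 and C3. No bond is lost outright: O1-N7 drops to a single bond, and C3-C6 drops to a single bond. The formal charges on N5 and N7 are gone, and C3 and C6 are now stereocentres.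

A reaction energy is the difference between the separate, relaxed molecules of the two sides; electronic energies in the gas phase are used throughout; one set of geometries, optimised at B3LYP-D3(BJ)/def2-SVP, serves both levels. For this step the calculation gives a reaction energy of -3.6 kcal/mol at B3LYP-D3(BJ)/def2-SVP and of -9.1 kcal/mol at ωB97M-V/def2-TZVP; the shift is -5.5 kcal/mol. Within the class, over 284 counted steps, the median shift is -4.8 kcal/mol and eight of ten fall between -6.0 kcal/mol and -3.9 kcal/mol; among those counted, this step lies inside that span. For a further step in this class, take 4.8 kcal/mol off the value at B3LYP-D3(BJ)/def2-SVP, and the result estimates that step's reaction energy at ωB97M-V/def2-TZVP; 1.2 kcal/mol is the margin (how far that span reaches from its median); it is the shift's spread that the margin measures: how near either level comes to the true value is another matter. For this step the rule yields -3.6 kcal/mol less 4.8 kcal/mol, that is -8.4 kcal/mol; the value computed at ωB97M-V/def2-TZVP is -9.1 kcal/mol, 0.7 kcal/mol away, inside the margin; the rule aside, 5.5 kcal/mol separates the value at B3LYP-D3(BJ)/def2-SVP from the value at ωB97M-V/def2-TZVP.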